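Reading off the drawn structures. The reactant `C/[C:8](=[CH:3]\N)[CH2:4][OH:2]` has a hydroxyl group, O2, on the methylene carbon C4. C4 is bonded to C8, which also carries a methyl group. C8 is double-bonded to C3, and C3 bears the amino group. In the product `C[C:8]([CH:3](N)[OH:2])=[CH2:4]` the hydroxyl group sits on C3 next to the amino group, and C4 is a terminal methylene carbon.

Bond bookkeeping between the two pictures: C3-O2 forms. C4-O2 breaks. C8-C3 drops to a single bond. C4-C8 rises to a double bond. The reacting atoms O2, C3, C8 and C4 make a ring of four atoms at the transition state.

What would one expect with only the structures in hand? The forecaster reasoned that a hydroxyl shift of this type through a four-atom ring, with no partner to assist, should be expensive. It reasoned that positive charge would build in the three-carbon fragment as C4-O2 loosens, and that the nitrogen lone pair could stabilise that charge at C3. The forecaster thought this would bring the cost down somewhat, but expected the barrier to stay very high. The forecaster argued that O2 would therefore need no strong bond to C3 at the saddle point, so it expected the breaking bond to be further along than the forming one. Both carbon-oxygen distances were expected to be long, with C3-O2 guessed slightly shorter than C4-O2.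

The RGD1 data set gives the saddle point and the energies: electronic energies at B3LYP-D3/TZVP in the gas phase, each side as the set optimised it. Ours, on the set's geometries, are the bond orders (Wiberg, IAO basis) and the IAO charges, at B3LYP-D3(BJ)/def2-SVP. The set assigned the saddle point to this reaction with a trained classifier, and it reports no path followed from it at a DFT level.

How long are the two contacts of O2 at the saddle point? C3-O2 at the transition state, 2.39 Å, is longer than C4-O2, 2.29 Å. The guess that C3-O2 would be the shorter of the two does not hold. For the forming bond, the blind forecast of 2.05 Å for C3-O2 at the transition state is 0.34 Å shorter than the calculated value. The forecast of 2.10 Å for C4-O2 is 0.19 Å shorter than the calculated value. The Wiberg analysis assigns a bond order of 0.27 for C3-O2 and a bond order of 0.34 for C4-O2. On the carbon frame I note a bond order of 1.29 for C8-C3 and a bond order of 1.55 for C4-C8. Comparing how far each bond has come: the forecast that C4-O2 would be further along than C3-O2 at the transition state holds: at the transition state, C4-O2 is further along than C3-O2; by the shares of their change, 66% for C4-O2 and 28% for C3-O2. Where does the saddle point sit between the two sides? The two forming and breaking bonds have made 47% of their change in bond order on average, and the transition state is central.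

Now the energies. The calculation finds a barrier above the reactant that comes to 49.6 kcal/mol. As to that height, the blind forecast of 45.0 kcal/mol for the barrier lies 4.6 kcal/mol under the calculated value. The two sides differ by a -1.5 kcal/mol reaction energy. For the way back, the set has a 51.1 kcal/mol reverse barrier above the product.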